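What exactly changes between the reactant and the product of this step, and what becomes of its barrier when the same step is computed in two different ways?

Let us begin with the groups on and next to the reacting atoms, as drawn in `C[O:6][C:2](C)(C)[CH2:7][N:1](C)N>>C[O:6][CH2:7][C:2](C)(C)[N:1](C)N`. A carbon-nitrogen bond forms, a carbon-oxygen bond forms, a carbon-nitrogen bond breaks and a carbon-oxygen bond breaks: this step and the other members of its class, steps that start from one molecule, taken from two public data sets and computed anew, share this pattern of bonds. The sorting looks at the changing bonds and at which of them share an atom, at nothing beyond in the molecule; the members hold up to 10 non-hydrogen atoms.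

Now take the reactant atom by atom. It is an open chain with no formal charge, and both of its ends are easy to find. C2 is a quaternary carbon: it carries two methyl groups, the methoxy oxygen O6 and the methylene carbon C7. O6 bears a methyl group beside C2. C7 bears two hydrogens and links C2 to N1. N1 is the substituted nitrogen of a hydrazine: beside C7 it carries a methyl group and an amino group. Oxygen therefore starts on the carbon with the two methyl groups, and nitrogen starts on the methylene carbon.

In this step C2-O6 breaks and C7-N1 breaks. At the saddle point the reacting atoms C2, C7, N1 and O6 form a ring of four atoms. In the product C2-N1 forms: C2 now bears the nitrogen beside its two methyl groups. C7-O6 forms as well: the methylene carbon C7 now bears the methoxy oxygen.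

The geometries come from B3LYP-D3(BJ)/def2-SVP; the barriers, electronic energies in the gas phase, count from the minimum at the reactant end of the path. This step's barrier is 79.9 kcal/mol at M06-2X/def2-TZVP and 78.7 kcal/mol at ωB97M-V/def2-TZVP: it moves by -1.2 kcal/mol. The 107 steps of its class computed alike show -2.1 kcal/mol in the median for that change, eight of ten between -3.6 kcal/mol and -0.8 kcal/mol: this step lies inside that span. For a next step of this class computed alike, add the class's median to its barrier at M06-2X/def2-TZVP and allow 1.5 kcal/mol either way for the barrier at ωB97M-V/def2-TZVP: the sum lay that near in eight of ten or more of the steps counted. With nothing added this step's barriers at M06-2X/def2-TZVP and at ωB97M-V/def2-TZVP lie 1.2 kcal/mol apart; with the median added the sum reads 77.8 kcal/mol and misses by 0.9 kcal/mol: within the allowance. This step is one of the 107 steps counted.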